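`[BH3-:9][NH3+:3].C[C:1](C)=[N:5]c1c(F)c(F)c(F)c(F)c1F>>[BH2:9][NH2:3].C[CH:1](C)[NH:5]c1c(F)c(F)c(F)c(F)c1F`

`[BH3-:9][NH3+:3].C[C:1](C)=[N:5]c1ccccc1Cl>>[BH2:9][NH2:3].C[CH:1](C)[NH:5]c1ccccc1Cl`

As drawn, from left to right, either reaction is a transfer of two hydrogens from an amine borane to an imine.

Single change between the two: the group on N5. The pentafluorophenyl member has a pentafluorophenyl ring there, with fluorine on every ring carbon except the one bonded to N5. The 2-chlorophenyl member has a 2-chlorophenyl ring there, with one chlorine, on a ring carbon next to the one bonded to N5, and four ring hydrogens. Note the position: the changed group sits right on N5, a reacting atom. The ring carbons and the halogens take part in none of the drawn bond changes.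

Everything else is shared. The hydrogens come from the amine borane: B9 carries three hydrogens, N3 carries three, and the two atoms are joined, drawn with a negative charge on B9 and a positive one on N3. The other molecule is an imine: C1 holds two methyl groups and is double-bonded to N5, which holds the ring.

Bonds as drawn, the same for both: H3 moves from N3 to N5, and H9 moves from B9 to C1. H3-N3 breaks and B9-H9 breaks; H3-N5 forms and H9-C1 forms. C1-N5 drops to a single bond.

Products: neutral aminoborane, with B9 and N3 holding two hydrogens each, and a secondary amine, in which N5 holds the former H3, the ring and an isopropyl group whose carbon C1 holds the former H9.

Every barrier below is computed at B3LYP-D3(BJ)/def2-SVP in the gas phase; a barrier means, for both members, the height above the separated molecules; two barriers that lie 1.0 kcal/mol or less apart count as too close to call; each structure is optimised at B3LYP-D3(BJ)/def2-SVP, and the harmonic frequencies are computed on it at the same level; for the free energies every molecule counts as an ideal gas at 1 atm and 298.15 K; from two separated molecules a barrier in free energy also counts the free motion that is lost when the two move as one at the saddle point, which the electronic energy leaves out.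

In electronic energy the calculation gives 2.4 kcal/mol for the pentafluorophenyl member and 6.4 kcal/mol for the 2-chlorophenyl member; between the two lies a gap of 4.0 kcal/mol, the pentafluorophenyl member being the lower.

In free energy, the pentafluorophenyl member has a barrier of 13.9 kcal/mol and the 2-chlorophenyl member one of 17.8 kcal/mol; the pentafluorophenyl member's is the lower by 3.9 kcal/mol.

From electronic energy to free energy the pentafluorophenyl member's barrier moves by +11.5 kcal/mol and the 2-chlorophenyl member's by +11.4 kcal/mol; the 2-chlorophenyl member's barrier less the pentafluorophenyl member's makes a gap of +4.0 kcal/mol before the change and of +3.9 kcal/mol after, a move of 0.1 kcal/mol.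

Over 78 counted pairs, made of 80 reactions of this class, a gap moves by 0.6 kcal/mol in the median where a barrier moves by 10.5 kcal/mol (sizes alone), and by 1.1 kcal/mol or less in eight pairs of ten; where the gap is called in electronic energy, in 46 pairs, the order holds in free energy in 34, turns in none and is too close to call in 12; this pair is one of those counted.

As for a further pair of this class, the estimate of the gap in free energy is the gap in electronic energy, to within 1.1 kcal/mol in eight cases of ten; the barriers themselves move at least twice as far: 10.5 kcal/mol in the median against 0.6 kcal/mol; the 1.1 kcal/mol comes from the spread of the gaps' moves and says nothing of the error of the harmonic treatment.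

For this pair the gap's move is 0.1 kcal/mol: within the 1.1 kcal/mol that covers eight cases of ten; and the order stands: the lower barrier is the pentafluorophenyl member's in electronic energy and in free energy.

How often such an estimate holds was counted on some computed cases of the class; for further cases it may hold less often.

Outside that comparison, on the same geometries, the more reliable ωB97M-V/def2-TZVP gives electronic barriers of 11.2 kcal/mol for the pentafluorophenyl member and 14.4 kcal/mol for the 2-chlorophenyl member.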